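`O=[c:6]1[o:2][c:1](-c2ccc(-c3ccco3)o2)[n:7][s:5]1>>O=[C:6]=[O:2].c1coc(-c2ccc([C:1]#[N+:7][S-:5])o2)c1`

`O=[c:6]1[o:2][c:1](-c2ccc(-c3cc(F)cc(F)c3)o2)[n:7][s:5]1>>O=[C:6]=[O:2].Fc1cc(F)cc(-c2ccc([C:1]#[N+:7][S-:5])o2)c1`

The two reactions drawn here belong to one class: read from left to right, each is a loss of carbon dioxide from a 1,3,4-oxathiazol-2-one to a nitrile sulfide.

The single change between the two structures is the end group: the 2-furyl member carries a 2-furyl ring there, the 3,5-difluorophenyl member a phenyl ring with fluorine on both meta positions. Everything else is drawn alike. Each reactant is built on a five-membered ring. Going round it: C1, O2, C6, S5, N7. C6 is the carbonyl carbon, with an oxygen outside the ring, and it sits between O2 and S5. C1 is double-bonded to N7 and holds a furan ring through that ring's carbon next to its oxygen. This furan is the linker. The changed group stands on the linker's other carbon next to the oxygen. That places the group neither on a reacting atom nor next to one: it is further off, on the far side of the linker from C1, an atom that loses a bond.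

The bond changes are the same for both reactions. C1-O2 breaks and S5-C6 breaks. C6-O2 rises to a double bond, and C1-N7 is drawn as a triple bond in the product. The nitrogen-sulfur bond stays. The ring opens into two molecules: carbon dioxide, made of C6, O2 and the outer oxygen, identical for both members, and a nitrile sulfide, a chain of C1, N7 and S5 with positive charge drawn on N7 and negative charge on S5, still holding the linker and the changed group.

The numbers compared are electronic energies in the gas phase; the geometries come from B3LYP-D3(BJ)/def2-SVP for both levels; either member's barrier starts from the reactant at its lowest located minimum; which barrier is the lower is said only for gaps over 1.0 kcal/mol.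

At B3LYP-D3(BJ)/def2-SVP the calculation gives 34.8 kcal/mol for the 2-furyl member and 35.4 kcal/mol for the 3,5-difluorophenyl member: the two lie 0.6 kcal/mol apart, too close to call.

The barriers at B3LYP-D3(BJ)/def2-TZVP are 34.1 kcal/mol for the 2-furyl member and 35.2 kcal/mol for the 3,5-difluorophenyl member, a gap of 1.1 kcal/mol with the 2-furyl member as the lower.

Between B3LYP-D3(BJ)/def2-SVP and B3LYP-D3(BJ)/def2-TZVP the two barriers move by -0.7 kcal/mol (the 2-furyl member) and -0.2 kcal/mol (the 3,5-difluorophenyl member); the 3,5-difluorophenyl member's barrier less the 2-furyl member's makes a gap of +0.6 kcal/mol before the change and of +1.1 kcal/mol after, a move of 0.5 kcal/mol.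

For the 189 pairs counted in this class, which 157 reactions make up, a gap moves by 0.2 kcal/mol in the median where a barrier moves by 0.6 kcal/mol (sizes alone), and by 0.4 kcal/mol or less in eight pairs of ten; among the 73 pairs with a called gap at B3LYP-D3(BJ)/def2-SVP the order is the same at B3LYP-D3(BJ)/def2-TZVP for 72, the other way round for none and too close to call for 1; the count takes in this pair too.

Where a further pair of the class comes in, the gap at B3LYP-D3(BJ)/def2-SVP carries over to B3LYP-D3(BJ)/def2-TZVP as it is, within 0.4 kcal/mol in eight cases of ten; against a gap's 0.2 kcal/mol, a barrier's own median move is 0.6 kcal/mol: twice as much or more; how true either level is lies outside these numbers.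

This pair's gap moves by 0.5 kcal/mol, beyond the allowance of 0.4 kcal/mol; at B3LYP-D3(BJ)/def2-SVP the two are too close to call; at B3LYP-D3(BJ)/def2-TZVP the 2-furyl member has the lower barrier.

How often such an estimate holds was counted on some computed cases of the class; for further cases it may hold less often.

On the same geometries the more reliable ωB97M-V/def2-TZVP gives barriers of 42.6 kcal/mol for the 2-furyl member and 43.9 kcal/mol for the 3,5-difluorophenyl member.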